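`O=[C:5]1[N:1](O)[CH2:8][CH2:6]1`

C6-C5, C8-N1, C8-C6 and N1-C5 are the four bonds to keep your eye on in `O=[C:5]1[N:1](O)[CH2:8][CH2:6]1>>[CH2:6]=[CH2:8].O=[C:5]=[N:1]O`. In this step a carbon-carbon bond breaks, a carbon-nitrogen bond breaks, a carbon-carbon single bond becomes a double bond and a carbon-nitrogen single bond becomes a double bond; the steps of its class, steps that start from one molecule, taken from two public data sets and computed anew, all share this pattern of bonds between the same elements. For the class it counts which bonds change and which of them share an atom, nothing else in the molecule; no member has more than 9 non-hydrogen atoms.

What do you start from? The reactant `O=[C:5]1[CH2:6][CH2:8][N:1]1O` is one molecule built on a four-membered ring, a cyclic amide. The ring atoms are the carbonyl carbon C5, the nitrogen N1 and the two methylene carbons C8 and C6. C5 is bonded to N1 and to C6, and C8 links N1 to C6. What sits on these atoms? C5 bears the carbonyl oxygen outside the ring, N1 bears a hydroxyl group, and C8 and C6 each bear two hydrogens.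

Which bonds are lost? C6-C5 breaks, the ring bond between a methylene carbon and the carbonyl carbon. C8-N1 breaks as well, the ring bond between the other methylene carbon and the nitrogen. These two bonds lie on opposite sides of the ring and share no atom. Is any bond made between atoms that were apart? None is. The two remaining ring bonds change instead: C8-C6 rises to a double bond, and N1-C5 rises to a double bond.

What is new on the product side? The ring has opened into two molecules. One is ethene, `[CH2:6]=[CH2:8]`, with C6 and C8 as its methylene ends. The other is a hydroxy isocyanate, `O=[C:5]=[N:1]O`, in which C5 now bears two double bonds, one to oxygen and one to N1.

The two barriers are taken from the minimum at the reactant end of the path; one level serves throughout, B3LYP-D3(BJ)/def2-SVP, for geometries and harmonic frequencies too; free energies are for an ideal gas at 1 atm, 298.15 K; in this class one molecule passes through the saddle point. To the electronic barrier are added the changes in zero-point energy and thermal enthalpy and the entropy term, which is minus the temperature times the change in entropy. This step's barrier goes from 47.9 kcal/mol in electronic energy to 45.1 kcal/mol in free energy: by -2.8 kcal/mol. A lone molecule gives up neither its translation nor much of its rotation on the way up, so the entropy term stays small: -0.4 kcal/mol. Over 77 counted steps of the class: a median correction of -3.5 kcal/mol, -4.7 kcal/mol to -2.2 kcal/mol for four in five; this step's correction lies inside that range. On a further step of the class take 3.5 kcal/mol off the electronic barrier and keep a margin of 1.3 kcal/mol: that held in at least four of five counted steps. Applied here the rule yields 44.4 kcal/mol, the calculation 45.1 kcal/mol; that leaves 0.7 kcal/mol, which is inside the margin.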